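Start with what sits on the reacting atoms; all of it can be read from the drawing: `FC(F)(F)c1cccc([N:2]=[N+:1]=[N-:5])c1.C[C:3]#[C:8]Br>>C[c:3]1[n:2](-c2cccc(C(F)(F)F)c2)[n:1][n:5][c:8]1Br`. On the left you have an azide, a chain of three nitrogens. N2 carries a benzene ring, and that ring carries a trifluoromethyl group meta to N2. N1 is the central nitrogen, with a formal plus charge, and N5 is the terminal nitrogen, with a formal minus charge and no substituent. Beside it you have an alkyne with two unlike ends: C3 carries a methyl group and C8 carries a bromine atom.

What stands on the right? A five-membered ring of C3, N2, N1, N5 and C8, drawn with no formal charges. Which end of the alkyne meets which end of the azide? The methyl-bearing carbon C3 meets N2, the nitrogen with the benzene ring, and the bromine-bearing carbon C8 meets the terminal nitrogen N5. In the product, then, the methyl group and the benzene ring stand on neighbouring ring atoms, and the bromine atom on C8 stands next to N5, which still bears no substituent.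

How many bonds form? Two: N2-C3 and N5-C8. C3-C8 is drawn as a triple bond in the alkyne and as a ring bond in the product, and N1-N5 is drawn as a double bond in the azide and as a ring bond in the product. No bond breaks as drawn, and every atom of the two molecules is there in the product. Both new bonds belong to one step, with one saddle point between the two molecules and the product. How high is it?

Each number in a solvent rests on single points at the gas-phase geometries, in electronic energy at B3LYP-D3(BJ)/def2-SVP, and is set against the gas phase; the barrier is counted from the complex of the two partners; up to 0.5 kcal/mol counts as about the same. The calculation gives a barrier of 23.2 kcal/mol in the gas phase. Acetonitrile raises the barrier by 0.3 kcal/mol in the conductor-like model and lowers it by 1.1 kcal/mol in SMD: the first counts as about the same as in the gas phase. Toluene raises the barrier by 0.2 kcal/mol in the conductor-like model and lowers it by 1.5 kcal/mol in SMD: the first counts as about the same as in the gas phase. Acetonitrile and toluene leave the barrier about where the other does, 0.1 kcal/mol apart, both in the conductor-like model. Charges are IAO charges. The five labelled atoms are the azide nitrogens N2, N1 and N5 and the alkyne carbons C3 and C8; at them N2-C3 and N5-C8 form, and N1-N5 and C3-C8 fall in bond order. Signs aside, the labelled atoms bear 0.28 e less charge at the transition state than at the reactant end of the path. Of every 100 steps computed alike whose labelled atoms bear over 0.10 e less charge, signs aside, at the transition state, acetonitrile in the conductor-like model lowers the barrier in 31, leaves it about the same in 36 and raises it in 33: this step is one of the 36 with about the same barrier; in SMD acetonitrile lowers this step's barrier.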